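`CC(=O)c1ccc(/[C:5](=[CH:1]/[CH:7]=[CH2:4])[CH:8]=[CH2:6])cc1>>CC(=O)c1ccc([C:5]2=[CH:8][CH2:6][CH2:4][CH:7]=[CH:1]2)cc1`

`C[Si](C)(C)C/[C:5](=[CH:1]/[CH:7]=[CH2:4])[CH:8]=[CH2:6]>>C[Si](C)(C)C[C:5]1=[CH:8][CH2:6][CH2:4][CH:7]=[CH:1]1`

Each of the two reactions drawn here, read from left to right, is a 6 pi electrocyclic ring closure.

The two reactants differ at one position: the group on C5 is 4-acetylphenyl in the 4-acetylphenyl member and (trimethylsilyl)methyl in the (trimethylsilyl)methyl member. Apart from that group, both molecules share one carbon skeleton, a conjugated triene with the double bonds C4-C7, C1-C5 and C8-C6, in which C4 and C6 are the unsubstituted methylene ends. Across C1-C5 the drawing places C7 and C8 on the same side. In the 4-acetylphenyl member, C5 carries a benzene ring directly, and that ring holds an acetyl group at the position para to C5. In the (trimethylsilyl)methyl member, C5 carries a methylene carbon bonded to the silicon of a trimethylsilyl group. In both members one new bond forms, C4-C6, and it closes the chain on itself; no single bond breaks. C4-C7, C1-C5 and C8-C6 each drop to a single bond, while C7-C1 and C5-C8 each rise to a double bond. The varied group stands on an inner atom of the triene: C5 takes no part in the new bond, lies two bonds from C6, and belongs to both C1-C5 and C5-C8. Each product is a cyclohexadiene, a six-membered carbon ring with two double bonds. There the group remains on C5, now a ring carbon of the diene, and C4 and C6 are adjacent methylene carbons of the ring.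

The numbers compared are electronic energies in the gas phase; the two barriers have the same kind of zero: the reactant at its lowest located minimum; one set of geometries, from B3LYP-D3(BJ)/def2-SVP, serves both levels; a gap is called only where it is larger than 1.0 kcal/mol. At B3LYP-D3(BJ)/def2-SVP the calculation gives 26.6 kcal/mol for the 4-acetylphenyl member and 28.1 kcal/mol for the (trimethylsilyl)methyl member, a gap of 1.5 kcal/mol with the 4-acetylphenyl member as the lower. The 4-acetylphenyl member comes to a barrier of 29.2 kcal/mol at ωB97M-V/def2-TZVP, the (trimethylsilyl)methyl member to one of 29.9 kcal/mol: 0.7 kcal/mol apart, and so too close to call. From B3LYP-D3(BJ)/def2-SVP to ωB97M-V/def2-TZVP the 4-acetylphenyl member's barrier moves by +2.6 kcal/mol and the (trimethylsilyl)methyl member's by +1.8 kcal/mol; the gap between the two, counted as the (trimethylsilyl)methyl member's barrier less the 4-acetylphenyl member's, changes from +1.5 kcal/mol to +0.7 kcal/mol, by 0.8 kcal/mol. Among 146 counted pairs that 97 reactions of the class form, a barrier's move has a median size of 2.4 kcal/mol, a gap's move one of 0.6 kcal/mol, and eight of ten gaps move by no more than 1.2 kcal/mol; of the 92 pairs whose gap is called at B3LYP-D3(BJ)/def2-SVP, the order at ωB97M-V/def2-TZVP is the same in 54, the reverse in none and too close to call in 38; this pair is among those counted. When a further pair of the class is taken up, what the gap is at B3LYP-D3(BJ)/def2-SVP serves as the estimate at ωB97M-V/def2-TZVP, and eight of ten stay within 1.2 kcal/mol of that; against a gap's 0.6 kcal/mol, a barrier's own median move is 2.4 kcal/mol: twice as much or more; what is counted is what the change of level does to a pair's gap, not the error of either level. For this pair the gap's move is 0.8 kcal/mol: within the 1.2 kcal/mol that covers eight cases of ten; the 4-acetylphenyl member has the lower barrier at B3LYP-D3(BJ)/def2-SVP; at ωB97M-V/def2-TZVP the two are too close to call.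

How often such an estimate holds was counted on some computed cases of the class; for further cases it may hold less often.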